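In `OC[c:4]1[n:6][n:7][cH:10][n:3][n:9]1.C[C:2]#[CH:8]>>C[C:2]1=[CH:8][C@:4]2(CO)[N:6]=[N:7][C@H:10]1[N:3]=[N:9]2`, a hydroxymethyl group sits on C4 and a hydrogen on C10; the alkyne carries a methyl group on C2 and a hydrogen on C8. As drawn, from left to right, this step is a Diels-Alder reaction of an azine with an alkyne. The azine `OC[c:4]1[n:6][n:7][cH:10][n:3][n:9]1` is a six-membered ring of two carbon and four nitrogen atoms. C4 and C10 stand opposite each other in it, and each has two nitrogen neighbours: N6 and N9 on C4, N7 and N3 on C10. The alkyne is `[CH:8]#[C:2]C`, with its triple bond between C2 and C8. Two bonds form: C4-C8 joins the hydrogen-bearing alkyne carbon to the hydroxymethyl-bearing ring carbon, and C10-C2 joins the methyl-bearing alkyne carbon to the ring carbon with the hydrogen. As drawn, N6-N7 and N9-N3 rise to double bonds, and C4-N6, C4-N9, N3-C10 and N7-C10 drop to single bonds. C8-C2 becomes a double bond. New in the bicyclic product `C[C:2]1=[CH:8][C@:4]2(CO)[N:6]=[N:7][C@H:10]1[N:3]=[N:9]2` are three two-atom bridges between C4 and C10, and each of these two carbons now bears three ring bonds and its original substituent. The geometries come from B3LYP-D3(BJ)/def2-SVP; the barriers, electronic energies in the gas phase, count from the separated molecules. The barrier of this step: 10.7 kcal/mol at B3LYP-D3(BJ)/def2-SVP; 14.9 kcal/mol at ωB97M-V/def2-TZVP; the move, +4.2 kcal/mol. The median move among 182 steps of its class computed alike is +4.5 kcal/mol; between +3.6 kcal/mol and +5.9 kcal/mol fall eight of ten moves: this step lies inside that span. What carries over to a next step computed alike is the barrier at B3LYP-D3(BJ)/def2-SVP plus the class's median, with an allowance of 1.4 kcal/mol, as an estimate of the barrier at ωB97M-V/def2-TZVP: for eight of ten or more of the counted steps the allowance was enough. With no median added, this step's two barriers, 10.7 kcal/mol and 14.9 kcal/mol, are 4.2 kcal/mol apart; the median puts the sum at 15.2 kcal/mol, a distance of 0.3 kcal/mol: within the allowance. This step belongs to the 182 steps counted.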